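Let us start with what you can read straight off the drawing. The first molecule is `CC(=O)[C:6](C)=[N+:4]=[N-:1]`. Look at C6: it bears a methyl group and an acetyl group, and it is joined by a double bond to N4, which carries the positive formal charge. N4 in turn is joined to the terminal N1, which carries the negative formal charge. The second molecule is plain ethene, `[CH2:2]=[CH2:8]`, with nothing but hydrogen on C2 and C8.

What does the product tell you? In `CC(=O)[C@@:6]1(C)[N:4]=[N:1][CH2:8][CH2:2]1` the carbon C6 still holds its methyl and acetyl groups, and the formal charges are gone. Two new bonds appear: C6-C2 forms and N1-C8 forms. C6-N4 drops to a single bond, and C2-C8 drops to a single bond as well. The product as drawn is a ring of five members with one nitrogen-nitrogen double bond in it.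

And at the saddle point? There the reacting atoms form a ring of five atoms, and the acetyl carbonyl group lies s-trans to the C6-N4 bond. The saddle point and the minima on both sides were optimised at B3LYP-D3(BJ)/def2-SVP; every other level is a single point on those geometries.

Now the questions you need to ask. How high is the barrier at the geometry's own level? What does each of the other two levels make of it? And how much energy does the ring closure set free at each level?

You need a convention before any energy: unless something else is named, an energy here is an electronic energy at B3LYP-D3(BJ)/def2-SVP in the gas phase, and a barrier is counted from the separated molecules.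

Barriers come next, taking the levels one after another: with the saddle point and the minima on both sides kept as optimised at B3LYP-D3(BJ)/def2-SVP, the barrier in electronic energy above the separated molecules in the gas phase comes to 13.2 kcal/mol at B3LYP-D3(BJ)/def2-SVP, 14.0 kcal/mol at PBE0-D3(BJ)/def2-TZVP and 16.3 kcal/mol at ωB97X-D/6-311+G(d,p).

Then turn to the two sides of the reaction. At the geometry's own level the computation yields a reaction energy of -27.4 kcal/mol in electronic energy between the separate, relaxed molecules of the two sides at B3LYP-D3(BJ)/def2-SVP in the gas phase. Next you have a reaction energy of -32.8 kcal/mol in electronic energy between the separate, relaxed molecules of the two sides at PBE0-D3(BJ)/def2-TZVP//B3LYP-D3(BJ)/def2-SVP in the gas phase. The third level returns a reaction energy of -33.8 kcal/mol in electronic energy between the separate, relaxed molecules of the two sides at ωB97X-D/6-311+G(d,p)//B3LYP-D3(BJ)/def2-SVP in the gas phase.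

Finally the shifts of the barrier, in the same order of levels. Set against B3LYP-D3(BJ)/def2-SVP, PBE0-D3(BJ)/def2-TZVP//B3LYP-D3(BJ)/def2-SVP moves the barrier, counted from the separated molecules, by 0.9 kcal/mol, which counts as about the same, both in electronic energy in the gas phase. Set against B3LYP-D3(BJ)/def2-SVP, ωB97X-D/6-311+G(d,p)//B3LYP-D3(BJ)/def2-SVP raises the barrier, counted from the separated molecules, by 3.1 kcal/mol, both in electronic energy in the gas phase.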